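`ClC(Cl)(Cl)[C:1]([O:4][C@H:2](C1CCCC1)[CH:9]=[CH2:7])=[NH:6]`

Six atoms make up the ring in which the bonds change: N6, C1, O4, C2, C9 and C7. The reaction as drawn is `ClC(Cl)(Cl)[C:1]([O:4][C@H:2](C1CCCC1)[CH:9]=[CH2:7])=[NH:6]>>ClC(Cl)(Cl)[C:1](=[O:4])[NH:6][CH2:7]/[CH:9]=[CH:2]\C1CCCC1`. As drawn, from left to right, this step is a [3,3]-sigmatropic rearrangement of an allylic imidate to an amide (the Overman type).

In the reactant, C1 carries the trichloromethyl group and stands between N6 and O4, with a double bond to N6 and a single bond to O4. O4 is joined to C2, and C2 bears the cyclopentyl ring and the vinyl group, whose inner carbon is C9 and whose terminal carbon is C7. The trichloromethyl group and the cyclopentyl ring lie outside the six atoms. N6-C7 forms, and this new bond ties the nitrogen to the terminal carbon of the vinyl group. O4-C2 breaks, and the oxygen stays bonded to C1 alone. Within the ring, C1-O4 rises to a double bond and N6-C1 drops to a single bond. C2-C9 rises to a double bond and C9-C7 drops to a single bond, so the carbon-carbon double bond of the product stands next to the cyclopentyl ring. What stays open is the height of the path, the place of its transition state and the order of the two drawn bond changes.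

The bond orders are of Wiberg's kind, in the IAO basis and the charges are IAO charges. What follows is electronic energy at B3LYP-D3(BJ)/def2-SVP in the gas phase wherever nothing else is named, with each barrier counted from the minimum at the reactant end of the path. For N6-C7 and O4-C2, 3% into the stretch of the path in which the bonds change, the electronic energy at B3LYP-D3(BJ)/def2-SVP in the gas phase stands at 16.9 kcal/mol above the minimum at the reactant end of the path; N6-C7 is 2.64 Å long (bond order 0.03), O4-C2 is 1.52 Å long (0.81).

Where does the transition state lie? The transition state lies at 46% of the stretch of the path in which the bonds change. The ring of six reacting atoms there is a chair. How high does the path reach at this saddle point? The calculation gives a barrier in electronic energy above the minimum at the reactant end of the path at B3LYP-D3(BJ)/def2-SVP in the gas phase that comes to 30.3 kcal/mol. Beside it stands a barrier in electronic energy above the minimum at the reactant end of the path at ωB97M-V/def2-TZVP//B3LYP-D3(BJ)/def2-SVP in the gas phase that comes to 36.9 kcal/mol.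

How far have the bonds come at the transition state? Judged by how far the bond changes have come at the transition state, 44% on average (under 40% early, over 60% late), the transition state is central; the per cent of the stretch says where it lies on the way, which is another measure. Which of N6-C7 and O4-C2 has come further there? At the transition state, O4-C2 is further along than N6-C7. Do the two bonds change together or one after the other? Along the path N6-C7 lags behind O4-C2. O4-C2 reaches half of its change at 38% of the stretch of the path in which the bonds change, and N6-C7 reaches half of its change at 62% of that stretch. The path has a single stage.

For N6-C7 and O4-C2 again, 76% into the stretch of the path in which the bonds change, the electronic energy at B3LYP-D3(BJ)/def2-SVP in the gas phase stands at 19.3 kcal/mol above the minimum at the reactant end of the path; N6-C7 is 1.85 Å long (bond order 0.69), O4-C2 is 2.29 Å long (0.08). At 76% of that stretch the path is not yet at its end: the energy there lies 37.9 kcal/mol above the minimum at the product end of the path. The whole step comes out with a -18.6 kcal/mol reaction energy in electronic energy between the minima at the two ends of the path at B3LYP-D3(BJ)/def2-SVP in the gas phase.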